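The methoxy member: `CO[C:6]([C:1](C)=[CH2:2])=[CH2:3].[CH2:7]=[O:8]>>CO[C:6]1=[C:1](C)[CH2:2][CH2:7][O:8][CH2:3]1`. The chloro member: `C[C:1](=[CH2:2])[C:6](Cl)=[CH2:3].[CH2:7]=[O:8]>>C[C:1]1=[C:6](Cl)[CH2:3][O:8][CH2:7][CH2:2]1`. The two reactions shown share their class: either one, taken from left to right as drawn, is a hetero-Diels-Alder reaction of a diene with a heterodienophile.

The two structures differ in a single group on C6: a methoxy group in the methoxy member, a chlorine atom in the chloro member. In each member the left-hand side holds two separate molecules, an open-chain diene and formaldehyde, whose carbon is C7 and whose oxygen is O8. The right-hand side of each is one molecule with a six-membered ring that contains one oxygen atom. That molecule has C2-C7 and C3-O8 as new bonds, absent from the left-hand side. C2-C1, C6-C3 and C7-O8 each drop to a single bond, and C1-C6 rises to a double bond. The changed group stands on C6 on both sides. C6 is itself an atom whose bonds change, and it is next to C3, one end of the new C3-O8 bond.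

One definition serves both members: right-hand side less left-hand side, taken between the separate, relaxed molecules of the two sides; the four reaction energies are computed at B3LYP-D3(BJ)/def2-SVP for the gas phase; the same structures, optimised at B3LYP-D3(BJ)/def2-SVP, are used for both kinds of energy, and the harmonic frequencies come from that level; which member has the lower, that is the more negative, reaction energy is said only for differences above 1.0 kcal/mol; zero-point correction means adding, for each molecule, the energy that its harmonic vibrations keep at absolute zero. Taken in electronic energy, the reaction energy is -28.0 kcal/mol in the methoxy member's case and -34.6 kcal/mol in the chloro member's; the two differ by 6.6 kcal/mol, with the chloro member the lower. In the zero-point-corrected energy the reaction energy of the methoxy member is -22.3 kcal/mol and that of the chloro member -28.5 kcal/mol; the chloro member's reaction energy is the lower of the two, by 6.2 kcal/mol. The difference, the chloro member's reaction energy less the methoxy member's, is what a formal exchange would cost or give: the chloro member's reaction forwards together with the methoxy member's backwards. From electronic energy to the zero-point-corrected energy, +5.7 kcal/mol is the shift of the methoxy member's reaction energy and +6.1 kcal/mol that of the chloro member's; the difference was -6.6 kcal/mol and becomes -6.2 kcal/mol: a change of 0.4 kcal/mol. Within the class (479 counted pairs from 470 reactions), a reaction energy shifts by 5.2 kcal/mol in the median, a difference by 0.2 kcal/mol (sizes only); eight in ten differences change by 0.4 kcal/mol at most; ranking is possible in electronic energy for 337 pairs: in the zero-point-corrected energy the ranking comes out the same in 329, opposite in none, too close to call in 8; this pair was itself counted. Given a further pair from this class, take the difference as it stands in electronic energy and use that value in the zero-point-corrected energy: eight pairs out of ten stay within 0.4 kcal/mol; of the 337 ranked pairs the ranking survives in 329; for a single reaction energy the median shift is 5.2 kcal/mol, two times the difference's 0.2 kcal/mol or more; the accuracy of the harmonic treatment is not what these counts test. This pair: a change of 0.4 kcal/mol in the difference, within the 0.4 kcal/mol that covers eight pairs in ten; the ranking is the same both times: the chloro member lies lower in electronic energy and in the zero-point-corrected energy.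

How often such an estimate holds was counted on some computed cases of the class; for further cases it may hold less often.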